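`[CH2:5]=[S+:8][O-:7].C[C:3](C)=[CH:9]c1cccnc1`

Two bonds have to be made: C5-C3 and O7-C9. Two drawn double bonds, C5-S8 and C3-C9, each drop to a single bond. Take nothing else on trust until the drawing has been read. The step as drawn is `[CH2:5]=[S+:8][O-:7].C[C:3](C)=[CH:9]c1cccnc1>>C[C:3]1(C)[CH2:5][S:8][O:7][C@@H:9]1c1cccnc1`. The step drawn here, read from left to right, is a 1,3-dipolar cycloaddition of a sulfine (a thiocarbonyl oxide) to an alkene.

Read the left side atom by atom. In `[CH2:5]=[S+:8][O-:7]` the methylene carbon C5 is doubly bonded to S8, S8 bears the formal positive charge, and O7, singly bonded to S8, bears the formal negative charge. So C5 and O7 are the two ends of a three-atom chain. In `C[C:3](C)=[CH:9]c1cccnc1` the double bond runs between C3, which carries two methyl groups, and C9, which carries one hydrogen and a pyridine ring.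

Now the right side. In `C[C:3]1(C)[CH2:5][S:8][O:7][C@@H:9]1c1cccnc1` C5 is joined to C3 and O7 to C9, and the drawn molecule holds a ring of five atoms: C3, C5, S8, O7 and C9. S8 and O7 carry no formal charge there. The two methyl groups stay on C3, and the pyridine ring stays on C9. The drawing names the partners in each new bond. What it leaves open goes to the calculation, one question at a time.

Any distance or height needs its terms fixed. From here on, energies are given in electronic energy at B3LYP-D3(BJ)/def2-SVP in the gas phase, unless something else is named, and a barrier is counted from the complex of the two partners. Throughout, by bond order is meant the Wiberg bond order in the IAO basis.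

Now the gaps themselves. What separates C5 from C3, and O7 from C9, at a point on the climb? At 26% of the stretch of the path in which the bonds change the electronic energy at B3LYP-D3(BJ)/def2-SVP in the gas phase is 17.7 kcal/mol above the complex of the two partners, with C5-C3 at 2.25 Å (bond order 0.29), O7-C9 at 2.47 Å (0.17).

Where, then, does the transition state lie? The transition state lies at 34% of the stretch of the path in which the bonds change. And how far have the bond changes come by then? Judged by how far the bond changes have come, the transition state is early. How high does that saddle point stand? The calculation gives an 18.6 kcal/mol barrier in electronic energy above the complex of the two partners at B3LYP-D3(BJ)/def2-SVP in the gas phase. Beside it, the same saddle point carries a 27.8 kcal/mol barrier in electronic energy above the complex of the two partners at ωB97M-V/def2-TZVP//B3LYP-D3(BJ)/def2-SVP in the gas phase.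

Which of the two new bonds has come further at that saddle point? At the transition state, O7-C9 is less advanced than C5-C3. Do C5-C3 and O7-C9 change together, or one after the other? Along the path C5-C3 changes before O7-C9. Where exactly does each reach the midpoint of its change? C5-C3 reaches half of its change at 37% of the stretch of the path in which the bonds change, and O7-C9 reaches half of its change at 62% of that stretch. The path runs in one stage.

Look again at C5 and C3. Does O7 really reach C9? At 99% of the stretch of the path in which the bonds change the electronic energy at B3LYP-D3(BJ)/def2-SVP in the gas phase is 21.6 kcal/mol below the complex of the two partners, with C5-C3 at 1.55 Å (bond order 0.97), O7-C9 at 1.58 Å (0.87). At 99% of that stretch the path is not yet at its end: the energy there lies 13.7 kcal/mol above the minimum at the product end of the path. Across the step the calculation finds a reaction energy of -35.3 kcal/mol in electronic energy between the minima at the two ends of the path at B3LYP-D3(BJ)/def2-SVP in the gas phase. The def2-SVP basis is too small for the bonds of oxidised sulfur. B3LYP-D3(BJ)/def2-SVP puts this step's reaction energy too low: on the same geometries ωB97M-V/def2-TZVP gives -30.5 kcal/mol.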